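Let us put the step on the board: `CC[C@H](O)C[N@H+:11](CC(=O)N1CCc2ccccc2[C@H]1C1CCCCC1)[C@:6](Oc1ccccc1)(OC(C)(C)C)[O-:3].c1ccc[c:10]([nH:7]1)=[O:9]>>CC[C@H](O)C[N:11](CC(=O)N1[C@H](C2CCCCC2)c2c(cccc2)CC1)[C@@:6]([OH:3])(OC(C)(C)C)Oc1ccccc1.[OH:9][c:10]1[n:7]cccc1`. On seeing these structures the forecaster reasoned that two adjacent charges in the substrate should be very costly in the gas phase.

Now we read what is drawn. In the substrate N11 bears H11 and a positive charge, O3 bears a negative charge, and both are bonded to C6, which also carries a phenoxy and a tert-butoxy group. In the pyridone H7 stands on N7, and O9 is double-bonded to C10. In the products N11 is neutral, the former H7 stands on O3, and the former H11 stands on O9. Two bonds break, N11-H11 and N7-H7, and two form, O3-H7 and H11-O9. As drawn, the step is a proton relay through 2-pyridone that turns a zwitterionic tetrahedral adduct into the neutral form.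

Let us follow the forecaster's argument from there. The forecaster concluded that neutralising the charges should be strongly downhill. The forecaster judged O3 to be far more basic than N7 is acidic in this setting. H7 should be pulled toward O3 in the reactants. The forecaster reasoned that the barrier should reflect mainly the reorganisation of the ring and the cost of breaking the amide pattern of the pyridone.

For the transition state, the forecaster reasoned that the transfer to O3 should be further along because the driving force should lie there. That should leave a pyridonate-like ring with an oxygen basic enough to strip H11 from N11. The forecaster expected N7-H7 to be clearly stretched beyond a normal bond. The forecaster also expected H11-O9 to be fairly long with H11 in flight.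

Now we turn to the calculation. The source of the energies and coordinates is the neural network potential OrbMol v2. Energies are gas-phase electronic energy, counted from the reactant-side minimum; in that minimum the molecules form one complex.

How high is the climb? The computation gives a 9.0 kcal/mol barrier. The blind forecast of 3.5 kcal/mol for the barrier turned out 5.5 kcal/mol too low. For the balance of the step we write down a reaction energy that comes to 0.1 kcal/mol from one end of the path to the other, where the products remain together as one complex. At this level, and from complex to complex, the step is less favourable than the strongly downhill one that the forecaster expected. The barrier is counted from a single arrangement and conformer of the partners, and a lower one may exist.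

Next we ask how far the bonds have changed. Wiberg bond orders come from GFN2-xTB. Looking at the saddle point, we read a C6-O3 bond order of 1.19 in the transition state, an N11-C6 bond order of 0.85 and an O9-C10 bond order of 1.30. The two bonds of H7 show an N7-H7 bond order of 0.60 and an O3-H7 bond order of 0.28. The two bonds of H11 show an N11-H11 bond order of 0.28 and an H11-O9 bond order of 0.57. The guess that the transfer to O3 would be further along did not hold, as the transfer of H11 to O9 leads.

And what do the distances say? We take H7 on the pyridone nitrogen and write N7-H7 measuring 1.04 Å in the path's first minimum, then N7-H7 measuring 1.15 Å at the saddle point. Concerning that bond, the guess of 1.40 Å for N7-H7 lay 0.25 Å too long. On the oxygen of the substrate, the product side has O3-H7 at 1.00 Å at the end of the path, and the saddle point has an O3-H7 distance of 1.36 Å at the saddle.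

Now we move across to H11. The reactant side has N11-H11 at 1.04 Å at the start of the path, and the saddle point has an N11-H11 separation of 1.44 Å at the saddle point. N7-H7 at the saddle point, 1.15 Å, is shorter than N11-H11, 1.44 Å. One distance remains on the board, the one to the ring oxygen. Here the product side has an H11-O9 distance of 0.98 Å at the product end of the path, and the saddle point has H11-O9 measuring 1.12 Å in the transition structure. The guess of 1.40 Å for H11-O9 came out 0.28 Å too long. The potential mimics ωB97M-V in def2-TZVPD. A correction fitted to DFT on similar steps lowered the energy of the saddle point by three tenths of a kcal/mol. Zero-point energy is not part of the electronic energies, and a hydrogen moves in this step. A hydrogen bond that is not drawn joins a hydroxyl hydrogen of the substrate to O9 at the start.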